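`C[C:9]([CH:4]=[CH2:2])=[CH2:1].O=C1OCC[C:5]1=[CH2:6]`

The ring in which the bonds change has six atoms: C1, C9, C4 and C2 come from one molecule, C5 and C6 from the other. The four-carbon partner is isoprene, `C[C:9]([CH:4]=[CH2:2])=[CH2:1]`, an open chain in which C1 is double-bonded to C9, C9 is singly bonded to C4, and C4 is double-bonded to C2. C9 carries a methyl group and C4 carries one hydrogen, while C1 and C2 are methylene ends. The other partner, `O=C1OCC[C:5]1=[CH2:6]`, is a lactone, with a five-membered ring made up of C5, a carbonyl carbon, the ring oxygen and two methylene carbons. C5 is bonded directly to the carbonyl carbon and to one of those ring methylene carbons, and it is double-bonded to C6, a methylene end outside the ring.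

C2-C5 forms and C1-C6 forms, joining the two ends of the four-carbon chain to the two carbons of the outer double bond. In the same step, C2-C4 drops to a single bond, C9-C1 drops to a single bond, C5-C6 drops to a single bond, and C4-C9 rises to a double bond. The product is the spiro compound `C[C:9]1=[CH:4][CH2:2][C@@:5]2(CCOC2=O)[CH2:6][CH2:1]1`. Its new six-membered ring runs from C9 through C4, C2, C5, C6 and C1 back to C9. The methyl group stays on C9, which is now a carbon of the ring double bond. C5 is the quaternary spiro centre shared by the new ring and the intact lactone ring, and the carbonyl carbon remains bonded to it. C5 and C9 stand opposite each other on the new ring, with C2 and C4 along one side and C6 and C1 along the other.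

For this reaction's class there is a card, counted over 38 reactions that we computed ourselves; as drawn, each is a Diels-Alder reaction, and each has a path that joins its two ends; all of them are computed here along the path that puts the dienophile's carbonyl, cyano or nitro group exo (away from the diene's inner carbons) and places the carbon that bears it 1,4 to the diene's substituted carbon on the new ring, and pair a 2-substituted open-chain diene with a 1,1-disubstituted alkene. At ωB97M-V/def2-TZVP//B3LYP-D3(BJ)/def2-SVP in the gas phase, all energies are electronic; a barrier counts from the separated molecules. Eight of ten barriers of the card lie between 14.9 kcal/mol and 18.5 kcal/mol; the median is 16.8 kcal/mol. Tried on its own members, each left out in turn, the median of the others misses the calculated barrier by 1.4 kcal/mol on the mean; 82% of these estimates lie within two kcal/mol. This reaction's own estimate, made without it, is 16.6 kcal/mol. The barrier from the calculation itself is 18.0 kcal/mol. Against the card's middle eight tenths this barrier lies inside the span. At 1.4 kcal/mol too low, the estimate's miss is about as large as the card's mean error of 1.4 kcal/mol. At the saddle point, for C2-C5 the card's middle eight tenths run from 2.51 Å to 2.79 Å, the card's estimate is 2.62 Å, the calculated length 2.53 Å; for C1-C6 the card's middle eight tenths run from 1.99 Å to 2.09 Å, the card's estimate is 2.03 Å, the calculated length 2.09 Å. By how far its bonds have changed, this is an early transition state.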